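`C/[CH:3]=[CH:9]/[CH:1]=[CH2:2].Fc1ccc(C[CH:5]=[O:6])cc1`

One change separates the two structures: the group on C3 of the diene is a methyl group in `C=C/C=C/C` and a hydrogen in `C=CC=C`. Both dienes meet the same aldehyde, `O=CCc1ccc(F)cc1`. Drawn with labels, the methyl member is `C/[CH:3]=[CH:9]/[CH:1]=[CH2:2].Fc1ccc(C[CH:5]=[O:6])cc1>>C[C@H:3]1[CH:9]=[CH:1][CH2:2][C@H:5](Cc2ccc(F)cc2)[O:6]1` and the hydrogen member is `[CH2:2]=[CH:1][CH:9]=[CH2:3].Fc1ccc(C[CH:5]=[O:6])cc1>>Fc1ccc(C[C@H:5]2[CH2:2][CH:1]=[CH:9][CH2:3][O:6]2)cc1`.

Reading the drawings: C2-C5 and C3-O6 are the two bonds that form, and a ring of six atoms closes. C5-O6 drops to a single bond, C1-C9 rises to a double bond, and C2-C1 and C9-C3 each drop to a single bond. Note to self: the varied group sits right on C3, an atom that gains a bond, and C2 stands three bonds along the chain from it.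

Questions for later me. How high is the barrier with each group? What happens at C3-O6, the bond on the changed atom? Does anything move at C2-C5? Where does the step end?

Convention for these notes: what follows is electronic energy at ωB97M-V/def2-TZVP on geometries from B3LYP-D3(BJ)/def2-SVP in the gas phase, with each barrier counted from the separated molecules, wherever nothing else is named. Barrier next. Going from the hydrogen member to the methyl member lowers the barrier in electronic energy above the separated molecules at ωB97M-V/def2-TZVP//B3LYP-D3(BJ)/def2-SVP in the gas phase by 3.6 kcal/mol, from 25.0 kcal/mol to 21.4 kcal/mol.

Now the saddle point of each member. In both, the reacting atoms form a ring of six atoms, and the shape is exo. The bond orders are of Wiberg's kind, in the IAO basis and the charges are IAO charges, at B3LYP-D3(BJ)/def2-SVP.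

Start at the changed atom, with the new bond on C3. In the optimised structures, C3-O6 at the transition state of the methyl member, 2.08 Å, is longer than that bond at the transition state of the hydrogen member, 2.04 Å. On that same atom, the charge on C3 at the transition state of the methyl member, 0.04 e, is more positive than that at the transition state of the hydrogen member, -0.12 e.

Then the other new bond and its two carbons: the two members are about the same in the C2-C5 distance, the charge on C2 and the charge on C5, all at the transition state. For the position of the saddle point along the path, the transition state is central in both members.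

Where does the step end? For the two sides as computed, the reaction energy in electronic energy between the separate, relaxed molecules of the two sides at ωB97M-V/def2-TZVP//B3LYP-D3(BJ)/def2-SVP in the gas phase for the hydrogen member, -28.2 kcal/mol, and that for the methyl member, -28.9 kcal/mol, are about the same.

Last, to set beside the barrier pair above, the calculation also finds that the barrier in electronic energy above the separated molecules at B3LYP-D3(BJ)/def2-SVP in the gas phase for the methyl member, 15.5 kcal/mol, is lower than that for the hydrogen member, 18.7 kcal/mol.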